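Start with what you can read off the drawing, `COC(=O)[C:4]1=[C:10](c2ccc(F)cc2)[N:1](C)[C:5](=[O:8])[C:3]1=[O:6]>>COC(=O)[C:4](/[C:10](c1ccc(F)cc1)=[N:1]/C)=[C:3]=[O:6].[C-:5]#[O+:8]`: you have a methyl group on N1, a para-fluorophenyl group on C10 and a methyl ester group on C4. The step drawn here, read from left to right, is a loss of carbon monoxide from a pyrrole-2,3-dione to an imidoylketene.

What does the reactant look like? It holds a five-membered ring. Go round it and you meet N1, C5, C3, C4 and C10, and then N1 again. C5 is a carbonyl carbon, double-bonded to O8, and it stands between N1 and C3, so N1 and C5 make up an amide link. C3 is a second carbonyl carbon, double-bonded to O6, so two carbonyl groups stand on neighbouring ring atoms. C4 and C10 share the ring's one carbon-carbon double bond.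

Which bonds break? Two of them, N1-C5 and C5-C3, and both end at C5. C5 then bears O8 alone, and that pair is carbon monoxide. C5-O8 is drawn double in the reactant and triple in the small product, with a formal negative charge on C5 and a formal positive charge on O8.

And what of the other four ring atoms? They now form an open chain. N1-C10 rises to a double bond: here is the new imine, with the methyl group on N1 and the fluorophenyl group on C10. C4-C10 drops to a single bond. C3-C4 rises to a double bond, and here is the new ketene: C4, with its ester group, is double-bonded to C3, and C3 is double-bonded to O6.

The geometries come from B3LYP-D3(BJ)/def2-SVP; the barriers, electronic energies in the gas phase, count from the reactant at its lowest located minimum. From B3LYP-D3(BJ)/def2-SVP to ωB97M-V/def2-TZVP this step's barrier goes from 46.0 kcal/mol to 42.8 kcal/mol: by -3.2 kcal/mol. Of its class 84 steps are computed alike: for them that move has a median of -2.6 kcal/mol, and eight of ten lie between -3.9 kcal/mol and -1.6 kcal/mol: this step lies inside that span. What to allow for on a next step of this class computed alike: 1.3 kcal/mol around the barrier at B3LYP-D3(BJ)/def2-SVP with the class's median added, as in eight of ten or more of these steps. Tried on this step: 43.4 kcal/mol expected, 42.8 kcal/mol found at ωB97M-V/def2-TZVP: off by 0.6 kcal/mol, inside the allowance.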